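`C[C:5](C)=[O+:8][O-:2].N#Cc1cccc([SH:4])c1`

Two methyl groups sit on C5, the carbon of the carbonyl oxide `C[C:5](C)=[O+:8][O-:2]`; a double bond joins C5 to O8, which carries the positive formal charge, and the terminal O2 carries the negative one. In the thiol `N#Cc1cccc([SH:4])c1`, S4 holds H4 and stands on a benzene ring with a cyano group in the meta position. The product side has one molecule, `C[C:5](C)([O:8][OH:2])[S:4]c1cccc(C#N)c1`, where the reactant side has two. As drawn, from left to right, this step is an addition of the S-H bond of a single thiol molecule across a carbonyl oxide, computed in the gas phase. Two bonds are new on the product side: C5-S4 joins the carbon of the carbonyl oxide to the sulfur of the thiol, and O2-H4 joins the terminal oxygen to the hydrogen from the thiol. One bond breaks, S4-H4. C5-O8 drops to a single bond. The product carries no formal charge on O8 or O2, and O2 with the former H4 now forms the end of a hydroperoxy group attached through O8. C5 has four single bonds, and S4 and O8 share that carbon as neighbours. S4 has become a sulfide sulfur, with its two bonds going to C5 and to the benzene ring. Both reaction energies are taken between the separate, relaxed molecules of the two sides, the reactant side's energy being taken off the product side's; the level is B3LYP-D3(BJ)/def2-SVP in the gas phase, for geometries and harmonic frequencies too; the class is one in which two molecules become one; for the free energies every species is an ideal gas at 1 atm and 298.15 K; the entropy term is minus the temperature times the change of entropy, product side less reactant side, a plus sign for entropy lost. The electronic reaction energy of this step, -42.0 kcal/mol, becomes -24.7 kcal/mol in free energy: the correction amounts to +17.3 kcal/mol. The entropy term alone comes to +13.4 kcal/mol: the product is one molecule where two moved and turned freely, and that motion is now vibration; the remaining +3.9 kcal/mol of the correction comes from zero-point energy and thermal enthalpy. Whatever the class, over 30,148 computed steps in which two molecules become one, the largest with 28 non-hydrogen atoms, the middle one of the corrections is +18.1 kcal/mol; four in five stay between +16.0 kcal/mol and +19.8 kcal/mol; a step of an unknown class can go by the rule by the count of molecules: add 18.1 kcal/mol to its electronic reaction energy, with a margin of 2.1 kcal/mol. That count is mostly of cycloadditions, though, and a whole class of any kind can lie outside its margin, often at about 15 kcal/mol. Within the class, over 92 counted steps, the correction has its median at +17.8 kcal/mol; +17.0 kcal/mol to +19.1 kcal/mol holds four of five; this step lies inside that range. The reaction energy in free energy of a further step of this class is estimated as its electronic reaction energy plus 17.8 kcal/mol, the margin being 1.3 kcal/mol, that range's farthest reach from its median, which covers at least four in five of the counted steps; such a margin covers the correction alone and says nothing of how accurate either reaction energy is. On this step, by the count of molecules alone, -42.0 kcal/mol plus 18.1 kcal/mol gives -23.9 kcal/mol, which lies 0.8 kcal/mol from the computed -24.7 kcal/mol: inside the count's margin of 2.1 kcal/mol. With the class's median instead, -42.0 kcal/mol plus 17.8 kcal/mol makes -24.2 kcal/mol, 0.5 kcal/mol away from the computed -24.7 kcal/mol, inside the class's margin of 1.3 kcal/mol; of the two the class's rule lands nearer.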